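`C[C:10](=[O:9])[CH:4]=[C:7]=[O:5].CC[CH:6]=[O:2]>>CC[C@H:6]1[O:9][C:10](C)=[CH:4][C:7](=[O:5])[O:2]1`

`Cl[C:10]([CH:4]=[C:7]=[O:5])=[O:9].CC[CH:6]=[O:2]>>CC[C@H:6]1[O:9][C:10](Cl)=[CH:4][C:7](=[O:5])[O:2]1`

The two reactions shown share their class: either one, taken from left to right as drawn, is a [4+2] cycloaddition of an alpha-oxoketene with a carbonyl compound to a 1,3-dioxin-4-one.

Both the methyl member and the chloro member have the same aldehyde on the left-hand side: C6 carries an ethyl group and a hydrogen and is double-bonded to O2. Its partner on that side is the alpha-oxoketene, a chain in which O5 is double-bonded to C7, C7 is double-bonded to C4, C4 bears a hydrogen and is singly bonded to C10, and C10 is double-bonded to O9. The right-hand side of each reaction holds one molecule, whose ring runs C6, O9, C10, C4, C7, O2. The new bonds are O9-C6 and C7-O2. O9-C10, C4-C7 and C6-O2 each drop to a single bond, and C10-C4 rises to a double bond. No pair of atoms bonded on the left-hand side stands unbonded on the right-hand side. The one changed group is the substituent on C10: a methyl group in the methyl member, a chloro group in the chloro member. On both sides it sits directly on C10, an atom whose bonds change. C10 is the carbonyl carbon on the left-hand side and a ring carbon on the right-hand side, where it is bonded to O9, one end of the new bond O9-C6.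

Both reaction energies are defined alike: the difference between the separate, relaxed molecules of the two sides, with the left-hand side subtracted; only the level changes; the reaction energies stay electronic and in the gas phase; reaction energies are ranked with their signs, the more negative being the lower, and not ranked at 1.0 kcal/mol or less apart; at neither level is a structure relaxed again: reactants and products stand as optimised at B3LYP-D3(BJ)/def2-SVP.

The reaction energies at M06-2X/def2-TZVP are -34.9 kcal/mol (the methyl member) and -25.1 kcal/mol (the chloro member); the two differ by 9.8 kcal/mol, with the methyl member the lower.

The methyl member has a reaction energy of -32.9 kcal/mol at ωB97M-V/def2-TZVP, the chloro member one of -22.9 kcal/mol: a difference of 10.0 kcal/mol, and the methyl member lies lower.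

The difference, the chloro member's reaction energy less the methyl member's, is what a formal exchange would cost or give: the chloro member's reaction forwards together with the methyl member's backwards.

From M06-2X/def2-TZVP to ωB97M-V/def2-TZVP, +2.0 kcal/mol is the shift of the methyl member's reaction energy and +2.2 kcal/mol that of the chloro member's; the difference between the two changes by 0.2 kcal/mol, from +9.8 kcal/mol to +10.0 kcal/mol.

The count for this class covers 828 pairs built from 470 reactions: the median sizes are 1.9 kcal/mol for the shift of a reaction energy and 0.3 kcal/mol for the change of a difference; in eight pairs out of ten the change stays at 0.5 kcal/mol or less; of 571 pairs with a lower member at M06-2X/def2-TZVP, that member is still the lower at ωB97M-V/def2-TZVP in 531, the other one in none, and the call is too close in 40; the pairs counted for the class include this pair.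

If a further pair from the class is to be judged, estimate the difference at ωB97M-V/def2-TZVP by the one at M06-2X/def2-TZVP; eight times out of ten the two lie within 0.5 kcal/mol; of the 571 ranked pairs the ranking survives in 531; single reaction energies are shifted at least twice as much, 1.9 kcal/mol against 0.3 kcal/mol in the median; what is measured is the change of level, not the error of either level.

This pair's own difference changes by 0.2 kcal/mol between the two settings, within the rule's 0.5 kcal/mol; and the methyl member keeps the lower reaction energy from M06-2X/def2-TZVP to ωB97M-V/def2-TZVP.

How often such an estimate holds was counted on some computed cases of the class; for further cases it may hold less often.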